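In the step `CC(=O)[N-:8][N+:1](C)=[CH2:5].C1CC1[CH:7]=[CH2:4]>>CC(=O)[N:8]1[N:1](C)[CH2:5][C@@H:7](C2CC2)[CH2:4]1`, how far along its path does the saddle point lie, and where does that stand among steps of the same class?

Two bonds have to be made, C5-C7 and N8-C4. Two others change without breaking: C5-N1 drops to a single bond, and C7-C4 drops to a single bond. As drawn, from left to right, this step is a 1,3-dipolar cycloaddition of an azomethine imine to an alkene.

The azomethine imine is `[CH2:5]=[N+:1](C)[N-:8]C(C)=O`. Its reacting atoms run in a chain: N8 is bonded to N1, and N1 is double-bonded to C5. As drawn, N8 carries the formal negative charge and N1 the formal positive charge. N8 bears an acetyl group, and it has no hydrogen: its carbonyl carbon is bonded directly to the charged nitrogen. N1 bears a methyl group beside its bonds to N8 and C5. C5 is a plain methylene end, with two hydrogens and no other group.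

The alkene is `[CH2:4]=[CH:7]C1CC1`. Its double bond joins C7 and C4. C7 carries one hydrogen and a cyclopropyl group, and C4 is a terminal methylene with two hydrogens. The cyclopropyl group is a three-membered ring of carbons, and it is drawn intact on both sides of the arrow.

The new bonds pair the ends of the two molecules in one particular way. C5, the methylene end of the imine, is joined to C7, the alkene carbon that bears the cyclopropyl group. N8, the nitrogen with the acetyl group, is joined to C4, the alkene carbon with no substituent.

The product is `CC(=O)[N:8]1[CH2:4][C@H:7](C2CC2)[CH2:5][N:1]1C`, a neutral molecule with a five-membered ring of two nitrogens and three carbons. In it, N8 keeps the acetyl group and is bonded to N1 and C4. N1 keeps the methyl group and is bonded to N8 and C5. C7 stands between C5 and C4, keeps the cyclopropyl group and its hydrogen, and is drawn as a stereocentre.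

The path between these two ends passes through a saddle point of endo shape.

At B3LYP-D3(BJ)/def2-SVP in the gas phase: electronic energies, counted from the complex of the two partners; a bond's progress is the share made of its change in Wiberg bond order between the path's two ends. This step's barrier is 11.8 kcal/mol and its reaction energy -37.0 kcal/mol. At the saddle point C5-C7 measures 2.23 Å (bond order 0.35) and N8-C4 measures 2.25 Å (bond order 0.30). 33%: so far, on the mean, the two forming bonds have come at the saddle point; over 120 steps of the class, computed alike, the median is 31%, and the middle eight tenths run from 27% to 34%: this step lies at the upper edge of that span, within a point of its end. Up to a reaction energy of -37.5 kcal/mol, their median, these steps make up the more downhill half, with saddle points at a median of 31%; the other half at 32%: within a point of each other: in this class the two halves do not part; this step is of the less downhill half. Beside two other classes computed alike, from the most downhill on, each with its median reaction energy and the median of how far the bonds have come at its saddle points: this step's class, 120 steps: -37.5 kcal/mol, 31%; a [2+2] cycloaddition of a ketene with an alkene to a cyclobutanone, 53 steps: -28.4 kcal/mol, 41%; a loss of dinitrogen from a 2,5-disubstituted tetrazole to a nitrile imine, 74 steps: +20.4 kcal/mol, 68%. On a next step of this step's class allow for 4 points to either side of the class's median: eight of ten or more of its steps lie within that.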